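`COC[C:8](=[O:2])[C:1]1=[C:7]([CH3:6])CCCC1>>COC/[C:8]([OH:2])=[C:1]1\CCCC[C:7]1=[CH2:6]`

`C1CC[C:1]([CH:8]=[O:2])=[C:7]([CH3:6])C1>>C1CC/[C:1](=[CH:8]/[OH:2])[C:7](=[CH2:6])C1`

Each of the two reactions drawn here, read from left to right, is a [1,5] sigmatropic shift of hydrogen from a methyl group, cis to the carbonyl group, to the oxygen of an enone or enal, giving a dienol.

The single change between the two structures is the group on C8: the methoxymethyl member carries a methoxymethyl group there, the hydrogen member a hydrogen. Everything else is shared. Each reactant is a cyclohexene, a six-membered carbon ring with one double bond in it. That ring double bond is C1-C7. C1 bears the carbonyl carbon C8, which is double-bonded to O2, so the methoxymethyl member's reactant is a ketone and the hydrogen member's an aldehyde. C7 bears the methyl carbon C6, and H6 is one of its three hydrogens. In both reactions H6-O2 forms and H6-C6 breaks. As drawn, C6-C7 rises to a double bond, C1-C8 rises to a double bond, C7-C1 drops to a single bond and C8-O2 drops to a single bond. C8 forms and breaks no bond as drawn. It stands next to O2, so the changed group sits on a carbon next to an atom that gains a bond. Each product is a dienol: O2 carries the former H6 as a hydroxyl group on C8, C1 is double-bonded to C8, and C7 is double-bonded to a ring-external methylene, C6.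

For either member a barrier is the height above the reactant at its lowest located minimum; gaps of 1.0 kcal/mol or less are left uncalled; every barrier below is computed at B3LYP-D3(BJ)/def2-SVP in the gas phase; the geometries come from B3LYP-D3(BJ)/def2-SVP for both kinds of energy, the harmonic frequencies from the same level; the free energies are for 298.15 K, each molecule taken as an ideal gas at 1 atm. In electronic energy one finds a barrier of 28.0 kcal/mol for the methoxymethyl member and of 30.2 kcal/mol for the hydrogen member; the methoxymethyl member's is the lower by 2.2 kcal/mol. The barriers in free energy are 26.3 kcal/mol for the methoxymethyl member and 28.3 kcal/mol for the hydrogen member; the gap is 2.0 kcal/mol, and the lower barrier is the methoxymethyl member's. Going from electronic energy to free energy, the barrier of the methoxymethyl member moves by -1.7 kcal/mol, that of the hydrogen member by -1.9 kcal/mol: the gap (the hydrogen member's barrier less the methoxymethyl member's) goes from +2.2 kcal/mol to +2.0 kcal/mol and so moves by 0.2 kcal/mol. Taking the counted pairs of the class together, 199 pairs of 138 reactions, the sizes of the moves have these medians: 1.6 kcal/mol for a barrier, 0.2 kcal/mol for a gap; for eight of ten gaps the move is 0.4 kcal/mol or less; of the 77 pairs whose gap is called in electronic energy, the order in free energy is the same in 66, the reverse in none and too close to call in 11; this pair is one of those counted. When a further pair of the class is taken up, the gap in electronic energy carries over to free energy as it is, within 0.4 kcal/mol in eight cases of ten; a single barrier is another matter: its median move, 1.6 kcal/mol, is at least twice the gap's, 0.2 kcal/mol; what is counted is what the change of the kind of energy does to a pair's gap, not the error of the harmonic treatment. This pair's own move of the gap, 0.2 kcal/mol, lies within the 0.4 kcal/mol that covers eight cases of ten; the methoxymethyl member has the lower barrier in electronic energy and in free energy alike: the order holds.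

How often such an estimate holds was counted on some computed cases of the class; for further cases it may hold less often.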